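Start at the reactant end of the path and trust only what the drawing shows: `C1CC[S:7]C1.CC[C@H:1](C)[Cl:5]>>CC[C@@H:1](C)[S+:7]1CCCC1.[Cl-:5]`. As drawn, from left to right, this step is a bimolecular alkylation of a sulfide by an alkyl halide to a sulfonium salt. The ring in `C1CC[S:7]C1` has five atoms, four carbons and one sulfur. That sulfur is S7; it carries no formal charge and has two carbon neighbours. In `CC[C@H:1](C)[Cl:5]`, C1 bears a hydrogen, a methyl group, an ethyl group and Cl5.

Now read the right-hand side with the same suspicion. In `CC[C@@H:1](C)[S+:7]1CCCC1`, S7 has three carbon neighbours and a formal positive charge, and C1 is one of them. Beside it, `[Cl-:5]` is Cl5 alone with a formal negative charge. The methyl and ethyl groups on C1 appear on both sides, and so do the ring carbons on S7. Only two bonds differ between the sides: S7-C1 forms and C1-Cl5 breaks. Every other bond stands on both sides as drawn.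

The drawing holds structures alone, and a sceptic asks for the terms of the account at this point. The level is B3LYP-D3(BJ)/ma-def2-SVP (with p functions on hydrogen) in a conductor-like polarizable continuum model of acetonitrile and the energies are given in electronic energy, unless something else is named; a barrier is counted from the complex of the two partners; the geometries were optimised in that medium too. The bond orders are of Wiberg's kind, in the IAO basis and the charges are IAO charges. What can be asked of this step is narrow: the place of the transition state, its height, and how far the two bonds have moved there.

Three atoms now need watching: S7, C1 and Cl5. Where does the transition state lie? The transition state comes at 45% of the stretch of the path in which the bonds change. And what stands between S7, C1 and Cl5 at that place? At 45% of the stretch of the path in which the bonds change the electronic energy at B3LYP-D3(BJ)/ma-def2-SVP (with p functions on hydrogen) in a conductor-like polarizable continuum model of acetonitrile is 16.8 kcal/mol above the complex of the two partners, with S7-C1 at 2.71 Å (bond order 0.28), C1-Cl5 at 2.56 Å (0.32).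

What does the barrier come to, and does a second functional leave it where it stands? The calculation gives a barrier in electronic energy above the complex of the two partners at B3LYP-D3(BJ)/ma-def2-SVP (with p functions on hydrogen) in a conductor-like polarizable continuum model of acetonitrile that comes to 16.8 kcal/mol. Beside it stands a barrier in electronic energy above the complex of the two partners at ωB97M-V/def2-TZVP//B3LYP-D3(BJ)/ma-def2-SVP (with p functions on hydrogen) in a conductor-like polarizable continuum model of acetonitrile that comes to 25.5 kcal/mol.

How far have S7-C1 and C1-Cl5 changed by then, counted over the pair? The two forming and breaking bonds have made 47% of their change in bond order at the transition state, on average: by that measure (under 40% early, over 60% late) it is central; where it lies on the way, in per cent of the stretch, is another measure. The path runs in one stage.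

The atoms to follow from here are still S7 and Cl5, each measured from C1. What do the distances from C1 to S7 and to Cl5 read near the close of the stretch, and what is left of each bond order? At 99% of the stretch of the path in which the bonds change the electronic energy at B3LYP-D3(BJ)/ma-def2-SVP (with p functions on hydrogen) in a conductor-like polarizable continuum model of acetonitrile is 2.3 kcal/mol above the complex of the two partners, with S7-C1 at 2.07 Å (bond order 0.82), C1-Cl5 at 3.12 Å (0.02). At 99% of that stretch the path is not yet at its end: the energy there lies 8.6 kcal/mol above the minimum at the product end of the path. The step comes to a reaction energy of -6.3 kcal/mol in electronic energy between the minima at the two ends of the path at B3LYP-D3(BJ)/ma-def2-SVP (with p functions on hydrogen) in a conductor-like polarizable continuum model of acetonitrile.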